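How high is the barrier of this step, and how far apart are the two reacting carbons at its saddle point: `[c:6]1c(c(C(O)=O)cc(c1)-c1ccc(C(C)(C)C)cc1)N(C[CH:1]=[CH2:7])C(=O)c1cccc(c1)S(N1CCc2c1ccc(Cl)c2)(=O)=O>>C1N(c2c(C1)cc(cc2)Cl)S(=O)(=O)c1cc(ccc1)C(N1c2[c:6](cc(-c3ccc(cc3)C(C)(C)C)cc2C(O)=O)[CH2:7][CH:1]C1)=O`?

Let us begin with the neighbours of the reacting atoms. C6 is a ring carbon with an unpaired electron. Beside it stands the ring carbon that bears the amide nitrogen, and the next carbon around that ring carries the carboxylic acid group. C7 is the terminal methylene of the allyl group on that nitrogen, and C1 is the inner alkene carbon. The same nitrogen also carries the aroyl group. Between the two drawings, the C7-C6 bond forms and C7-C1 becomes single, which leaves the unpaired electron on C1.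

What happens here is a closure of a six-membered ring by an aryl radical onto an allyl group.

From these structures the forecaster reasoned that an aryl radical was very reactive. It expected a strongly exothermic closure, so the intrinsic barrier should be low. It thought the tether would have to twist for C7 to reach the radical orbital, and it judged that the tertiary amide would add a further cost. Those costs should put the barrier above that of an unconstrained aryl addition. With an early transition state, the forming C7-C6 bond should be long there.

Now for the geometries. The reactant in the calculation finds C7-C1 at 1.32 Å at the start of the path. The transition state shows a C7-C6 distance of 2.34 Å at the transition state, beside C7-C1 of length 1.35 Å at the saddle point. The forecast of 2.30 Å for C7-C6 ended up 0.04 Å too short. The optimised product has C7-C6 of length 1.51 Å at the product end, beside C7-C1 measuring 1.49 Å at the product end of the path.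

Next comes the height of the climb: barriers start from the starting minimum, in gas-phase electronic energy. The source of both energies and geometries is OrbMol v2, a neural network potential. The computation gives a barrier of 4.1 kcal/mol. The blind forecast of 8.5 kcal/mol for the barrier turned out 4.4 kcal/mol too high. For the balance of the whole step, the computed value is a reaction energy of -38.9 kcal/mol, from one end of the path to the other. A single starting conformer stands behind the barrier. The potential was fitted to ωB97M-V with def2-TZVPD.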